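Start with what sits at the reacting atoms in `O=[N+]([O-])c1cccc(-[c:10]2[n:4][n:11][cH:1][n:3][n:8]2)c1.C[C:9]#[CH:7]>>C[C:9]1=[CH:7][C@:10]2(c3cccc([N+](=O)[O-])c3)[N:4]=[N:11][C@H:1]1[N:3]=[N:8]2`. As drawn, from left to right, this step is a Diels-Alder reaction of an azine with an alkyne. The azine is a tetrazine, a six-membered ring of four nitrogens and two carbons, with N4 and N11 on one side between C10 and C1, and N8 and N3 on the other. C10 carries a phenyl ring with a nitro group in the meta position, and C1 carries a hydrogen. The alkyne is propyne: C7 and C9 share the triple bond, C7 carries a hydrogen and C9 a methyl group. Two bonds form, and the labels say which: C10-C7 joins the aryl-bearing ring carbon to the hydrogen end of the alkyne, and C1-C9 joins the hydrogen-bearing ring carbon to the methyl end. The triple bond C7-C9 drops to a double bond. C10-N4, C10-N8, N3-C1 and N11-C1 drop to single bonds. N4-N11 and N8-N3 rise to double bonds. New in the product is a bicyclic cage: C10 and C1 are bridgeheads linked by three two-atom bridges, C7-C9, N4-N11 and N8-N3. C10 now bears the aryl group, N4, N8 and C7, and C1 bears its hydrogen, N11, N3 and C9. Counted from the separated molecules: electronic energies, gas phase, geometries from B3LYP-D3(BJ)/def2-SVP throughout. This step's barrier is 14.1 kcal/mol at B3LYP-D3(BJ)/def2-SVP and 16.2 kcal/mol at B3LYP-D3(BJ)/def2-TZVP: it moves by +2.1 kcal/mol. In its class 182 steps are computed alike, median move +3.0 kcal/mol; eight of ten moves range from +2.5 kcal/mol to +4.0 kcal/mol: this step lies under the lower end of that span. The B3LYP-D3(BJ)/def2-TZVP barrier of a next step computed alike is estimated from its B3LYP-D3(BJ)/def2-SVP barrier by adding the class's median, and 1.0 kcal/mol is the allowance: eight of ten or more of the counted steps lay inside. By themselves this step's two barriers differ by 2.1 kcal/mol; the class's median added gives a sum of 17.1 kcal/mol, 0.9 kcal/mol away: within the allowance; the allowance is the greater distance from the median to an end of the span, so a step past the end nearer the median may still lie within it. The 182 steps counted include this step.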